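The drawing to start from is `C[CH:8]=[N+:5]=[N-:7].CCC[C:4]1=[CH:1]CCC1>>CCC[C@@:4]12CCC[C@@H:1]1[C@H:8](C)[N:5]=[N:7]2`. I make molecules for a living, so I read the groups off it before anything else. C8 of the diazo compound carries a methyl group and one hydrogen, and N5 and N7 run on from it as a chain. The alkene is a cyclopentene with its double bond between C1 and C4: C4 carries a propyl chain, and C1 carries one hydrogen.

The step drawn here, read from left to right, is a 1,3-dipolar cycloaddition of a diazo compound to an alkene.

The new bonds are C8-C1 and N7-C4. C1-C4 drops to a single bond, and C8-N5 drops to a single bond. The product has a new five-membered ring of C1, C4, N7, N5 and C8, sharing C1 and C4 with the carbocycle. At the saddle point the reacting atoms form a ring of five atoms. That saddle point and the minima on both sides were optimised at B3LYP-D3(BJ)/def2-SVP; every other level is a single point on those structures. How high is the climb at each level, how large is the reaction energy, and how far apart do the levels put these numbers?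

The level is B3LYP-D3(BJ)/def2-SVP in the gas phase, the energies are given in electronic energy and a barrier is counted from the separated molecules, unless something else is named. The starting number is a barrier that comes to 11.7 kcal/mol above the separated molecules, in electronic energy at B3LYP-D3(BJ)/def2-SVP in the gas phase. The next level keeps that basis set, with a barrier that comes to 11.5 kcal/mol above the separated molecules, in electronic energy at PBE0-D3(BJ)/def2-SVP//B3LYP-D3(BJ)/def2-SVP in the gas phase. Three levels share the second basis set. One of them carries the starting functional and comes with a barrier that comes to 14.4 kcal/mol above the separated molecules, in electronic energy at B3LYP-D3(BJ)/def2-TZVP//B3LYP-D3(BJ)/def2-SVP in the gas phase. Another shows a barrier that comes to 17.2 kcal/mol above the separated molecules, in electronic energy at M06-2X/def2-TZVP//B3LYP-D3(BJ)/def2-SVP in the gas phase. The third shows a barrier that comes to 15.4 kcal/mol above the separated molecules, in electronic energy at ωB97M-V/def2-TZVP//B3LYP-D3(BJ)/def2-SVP in the gas phase.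

Now the product against the two starting molecules, in the same order of levels. The calculation opens with a reaction energy that comes to -37.2 kcal/mol between the separate, relaxed molecules of the two sides, in electronic energy at B3LYP-D3(BJ)/def2-SVP in the gas phase. Next stands a reaction energy that comes to -44.9 kcal/mol between the separate, relaxed molecules of the two sides, in electronic energy at PBE0-D3(BJ)/def2-SVP//B3LYP-D3(BJ)/def2-SVP in the gas phase. Then comes a reaction energy that comes to -32.6 kcal/mol between the separate, relaxed molecules of the two sides, in electronic energy at B3LYP-D3(BJ)/def2-TZVP//B3LYP-D3(BJ)/def2-SVP in the gas phase. After it stands a reaction energy that comes to -39.4 kcal/mol between the separate, relaxed molecules of the two sides, in electronic energy at M06-2X/def2-TZVP//B3LYP-D3(BJ)/def2-SVP in the gas phase. The series closes with a reaction energy that comes to -43.6 kcal/mol between the separate, relaxed molecules of the two sides, in electronic energy at ωB97M-V/def2-TZVP//B3LYP-D3(BJ)/def2-SVP in the gas phase.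

How far does each barrier stand from the starting number? For the level that keeps the basis set, from B3LYP-D3(BJ)/def2-SVP to PBE0-D3(BJ)/def2-SVP//B3LYP-D3(BJ)/def2-SVP the barrier, counted from the separated molecules, moves by 0.2 kcal/mol: the two values count as about the same; both barriers are in electronic energy in the gas phase. On the second basis set, from B3LYP-D3(BJ)/def2-SVP to B3LYP-D3(BJ)/def2-TZVP//B3LYP-D3(BJ)/def2-SVP the barrier, counted from the separated molecules, rises by 2.7 kcal/mol; both barriers are in electronic energy in the gas phase. Next, from B3LYP-D3(BJ)/def2-SVP to M06-2X/def2-TZVP//B3LYP-D3(BJ)/def2-SVP the barrier, counted from the separated molecules, rises by 5.5 kcal/mol; both barriers are in electronic energy in the gas phase. Finally, from B3LYP-D3(BJ)/def2-SVP to ωB97M-V/def2-TZVP//B3LYP-D3(BJ)/def2-SVP the barrier, counted from the separated molecules, rises by 3.7 kcal/mol; both barriers are in electronic energy in the gas phase.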